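`O=[C:7]1[CH2:8]/[C:3](=C\OC(F)(F)F)[O:6]1>>O=[C:7]=[O:6].FC(F)(F)OC=[C:3]=[CH2:8]`

`O=[C:7]1[CH2:8]/[C:3](=C\c2ccncc2)[O:6]1>>O=[C:7]=[O:6].C(c1ccncc1)=[C:3]=[CH2:8]`

The two reactions drawn here belong to one class: read from left to right, each is a loss of carbon dioxide from a 4-alkylidene beta-lactone to an allene.

The trifluoromethoxy member and the 4-pyridyl member differ in one group. Each molecule is built on a four-membered ring of C3, O6, C7 and C8. C7 is a carbonyl carbon bonded to the ring oxygen O6, a cyclic ester link, and C8 is a methylene carbon between C7 and C3. C3 carries a double bond out of the ring to a carbon with one hydrogen. That outer carbon bears the changed group: in the trifluoromethoxy member a trifluoromethoxy group, joined through its oxygen, and in the 4-pyridyl member a 4-pyridyl group, joined through the ring carbon opposite the nitrogen. The group stands on the atom next to C3, and on no atom that gains or loses a bond. In both reactions C8-C7 and O6-C3 break. C8-C3 rises to a double bond, and so does C7-O6. C7 and its two oxygens make up carbon dioxide. The other product is an allene with C3 as its central carbon, C8 as its methylene end, and the changed group on the outer carbon.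

One set of geometries, from the gas phase, serves both media; for either member a barrier is the height above the reactant at its lowest located minimum; the numbers compared are electronic energies at B3LYP-D3(BJ)/def2-SVP; no lower barrier is named where the two lie within 1.0 kcal/mol.

In the gas phase the calculation gives 52.3 kcal/mol for the trifluoromethoxy member and 49.8 kcal/mol for the 4-pyridyl member; the gap is 2.5 kcal/mol, and the lower barrier is the 4-pyridyl member's.

For the trifluoromethoxy member the barrier in a conductor-like polarizable continuum model of acetonitrile is 52.3 kcal/mol, for the 4-pyridyl member it is 48.6 kcal/mol; the gap is 3.7 kcal/mol, and the lower barrier is the 4-pyridyl member's.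

The barriers move by 0.0 kcal/mol for the trifluoromethoxy member and by -1.2 kcal/mol for the 4-pyridyl member between the gas phase and the conductor-like model of acetonitrile: the gap (the 4-pyridyl member's barrier less the trifluoromethoxy member's) goes from -2.5 kcal/mol to -3.7 kcal/mol and so moves by 1.2 kcal/mol.

Over 48 counted pairs, made of 48 reactions of this class, a barrier's move has a median size of 2.4 kcal/mol, a gap's move one of 1.3 kcal/mol, and eight of ten gaps move by no more than 2.5 kcal/mol; 35 of the pairs have a gap that is called in the gas phase: in the conductor-like model of acetonitrile the order is kept in 31 of these, turned round in 1 and too close to call in 3; the count takes in this pair too.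

If a further pair of this class is in question, the gap in the conductor-like model of acetonitrile is estimated as the gap in the gas phase, plus or minus 2.5 kcal/mol in eight cases of ten; a single barrier moves further, though by less than twice as much: 2.4 kcal/mol in the median against 1.3 kcal/mol; none of these numbers says how accurate the continuum model is.

For this pair the gap's move is 1.2 kcal/mol: within the 2.5 kcal/mol that covers eight cases of ten; the order of the two holds, with the 4-pyridyl member the lower in the gas phase as in the conductor-like model of acetonitrile.

How often such an estimate holds was counted on some computed cases of the class; for further cases it may hold less often.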